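State which bonds change, in which order and over how high a barrier, in the step `C[C@H:9](N)[C@H:7](N)[CH2:6][OH:3]>>C[C@H:9](N)[CH2:6][C@H:7](N)[OH:3]`.

C9 carries a methyl group and an amino group, C7 carries the second amino group, and C6 is a methylene end bearing the hydroxyl oxygen O3. C6 and C7 are bonded on both sides of the arrow. In the drawn product C9 sits on C6 and O3 sits on C7, so C9-C6 and C7-O3 form while C7-C9 and C6-O3 break. In the calculation the reacting atoms form a ring of four atoms at the transition state.

The forecaster reasoned that such a four-centre exchange would be electronically disfavoured if all four bonds moved in concert. It thought that bridging by a lone pair of O3 and the amino groups on C7 and C9 would ease the shift, and it judged that a carbon like C9 would bridge poorly. The forecaster expected oxygen to bridge far more readily than carbon, so that O3 would move first and the carbon framework would rearrange only then. It reasoned that C9 could not hold two strong partial bonds at once, so C7-C9 should break ahead of the forming of C9-C6. The forecaster judged the overall change to be close to thermoneutral, so the transition state should sit near the middle of the path. It concluded that a single transition state would connect a path of two stages, oxygen migration and then carbon migration.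

For the energies that come now, barriers are counted from the minimum at the reactant end of the path; unless something else is named they are given in electronic energy, in the gas phase, at B3LYP-D3(BJ)/def2-SVP. For the four bonds, by bond order is meant the Wiberg bond order in the IAO basis, by charge the IAO charge.

How high is the barrier? The calculation finds a barrier in electronic energy above the minimum at the reactant end of the path at ωB97M-V/def2-TZVP//B3LYP-D3(BJ)/def2-SVP in the gas phase that comes to 97.1 kcal/mol. The path's own profile has a barrier in electronic energy above the minimum at the reactant end of the path at B3LYP-D3(BJ)/def2-SVP in the gas phase that comes to 92.8 kcal/mol. The blind forecast of 68.0 kcal/mol for the barrier in electronic energy above the minimum at the reactant end of the path at B3LYP-D3(BJ)/def2-SVP in the gas phase lies 24.8 kcal/mol under the calculated value.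

Where does the transition state lie? The transition state lies at 48% of the stretch of the path in which the bonds change. The blind forecast that the transition state would be central holds: the four forming and breaking bonds have made 50% of their change in bond order at the transition state, on average: by that measure (under 40% early, over 60% late) it is central; where it lies on the way, in per cent of the stretch, is another measure.

For the four bonds around C6 and C7, at 49% of the stretch of the path in which the bonds change the electronic energy at B3LYP-D3(BJ)/def2-SVP in the gas phase is 92.7 kcal/mol above the minimum at the reactant end of the path, with C9-C6 at 2.14 Å (bond order 0.38), C7-O3 at 2.32 Å (0.18), C7-C9 at 2.42 Å (0.18), C6-O3 at 2.05 Å (0.28). By these bond orders the carbon migration is further along than the oxygen migration, so the forecast that O3 would move first does not hold.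

Do the bonds change together or one after the other? The blind forecast that C7-C9 would change before C9-C6 along the path holds: along the path C9-C6 lags behind C7-C9. On the oxygen side, along the path C7-O3 lags behind C6-O3. Across the whole stretch, the blind forecast that the path would run in two stages does not hold: along the path the bonds change in one stage.

For C9-C6 and C7-O3, the two new bonds, at 99% of the stretch of the path in which the bonds change the electronic energy at B3LYP-D3(BJ)/def2-SVP in the gas phase is 18.0 kcal/mol above the minimum at the reactant end of the path, with C9-C6 at 1.56 Å (bond order 0.97), C7-O3 at 1.77 Å (0.75), C7-C9 at 2.64 Å (0.00), C6-O3 at 2.43 Å (0.02).

The point at 99% of that stretch is not the path's end: its energy stands 25.4 kcal/mol above the minimum at the product end of the path. The step comes with a reaction energy of -7.4 kcal/mol in electronic energy between the minima at the two ends of the path at B3LYP-D3(BJ)/def2-SVP in the gas phase. At this level and between these minima, the step is more downhill than the nearly thermoneutral change that the forecaster expected.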